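Notes to self on the rearrangement `N[N:8](N)[NH:3][CH:2](N)N>>N[N:8](N)[C:2](N)(N)[NH2:3]`. What the forecaster could see: the two drawn structures, the list of bonds that change, the level and the medium. What it could not see: any number from the calculation.

The structures, read directly. In the reactant `N[N:8](N)[NH:3][CH:2](N)N`, C2 carries two amino groups, H2 and N3. N3 is bonded to N8, and N8 carries two amino groups of its own. In the product `N[N:8](N)[C:2](N)(N)[NH2:3]`, N8 sits on C2, and N3 has become an amino group on the same carbon. Four bonds change. C2-H2 breaks and N8-N3 breaks. N3-H2 forms and C2-N8 forms. The bond from C2 to N3 is drawn single on both sides. The reacting atoms C2, N3, H2 and N8 form a ring of four atoms at the transition state. One molecule goes in and one comes out.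

The forecast, in short. The forecaster pictured an exchange of two groups across the bond from C2 to N3, with all four reacting atoms partly bonded at the saddle point. It reasoned that four-centre exchanges of a hydrogen and a heavy atom should demand very high activation. The forecaster thought two things would temper that cost. It reasoned that the nitrogen-nitrogen bond would be weak because of repulsion between the lone pairs on N8 and N3. It also reasoned that the amino groups on C2 could push electron density toward the carbon as its bond to hydrogen loosened. On position, the forecaster expected a transition state balanced between the two sides. The forecaster therefore guessed an intermediate length for the forming N3-H2 bond, and it guessed a stretched but not severed N8-N3 bond.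

Now the calculation, geometry before energy. The saddle point shows lengths of 1.46 Å for C2-H2 and 2.09 Å for N8-N3 and 1.28 Å for N3-H2 and 2.81 Å for C2-N8 at the transition state. For what comes next, by bond order is meant the Wiberg bond order in the IAO basis, by charge the IAO charge, at B3LYP-D3(BJ)/def2-SVP on the data set's geometries. The two breaking bonds appear as C2-H2 with a bond order of 0.33 at the transition state and N8-N3 with a bond order of 0.40. The two forming bonds appear as N3-H2 with a bond order of 0.44 and C2-N8 with a bond order of 0.13. On how far each breaking bond has come: C2-H2 has made 64% of its change in bond order, and N8-N3 has made 63% of its change in bond order. On the forming bonds: N3-H2 has made 48% of its change in bond order, and C2-N8 has made 13% of its change in bond order. Comparing the carbon-nitrogen closure with its partners: at the transition state, C2-N8 is less advanced than N8-N3, and at the transition state, C2-N8 is less advanced than N3-H2. Over the whole set, on average the four forming and breaking bonds stand at 47% of their change in bond order at the transition state. The charges on the two ends of the unmade bond come out as C2 with a charge of 0.34 e and N8 with a charge of -0.34 e.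

Energies need a convention: barriers are counted from the reactant as the data set optimised it on its own; unless something else is named they are given in electronic energy, in the gas phase, at B3LYP-D3/TZVP. The saddle point and the energies, at B3LYP-D3/TZVP, come from the RGD1 data set, which assigned the saddle point to this reaction with a trained classifier and reports no path followed from it at a DFT level; ours, on the data set's geometries, are the bond orders and charges, at B3LYP-D3(BJ)/def2-SVP. The data set lists this step in the opposite direction: the side told here as the reactant is the one that it lists as the product, and the barrier told here is counted from the data set's own energies of the saddle point and of that side. The calculation gives a barrier of 77.6 kcal/mol in electronic energy at B3LYP-D3/TZVP in the gas phase (above the reactant as the data set optimised it on its own). Between the two sides it gives a -21.9 kcal/mol reaction energy in electronic energy at B3LYP-D3/TZVP in the gas phase (between the molecules of the two sides, each as the data set optimised it on its own). For the way back it gives a reverse barrier of 99.5 kcal/mol in electronic energy at B3LYP-D3/TZVP in the gas phase (above the product as the data set optimised it on its own).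

Verdicts, item by item. On the barrier: the blind forecast of 55.0 kcal/mol for the barrier in electronic energy at B3LYP-D3/TZVP in the gas phase (above the reactant as the data set optimised it on its own) came out 22.6 kcal/mol too low. On the position of the saddle point: the blind forecast that the transition state would be central holds: the transition state is central. On the nitrogen-nitrogen distance: the blind forecast of 1.95 Å for N8-N3 at the transition state came out 0.14 Å too short, which counts as a hit. On the distance from nitrogen to hydrogen: the forecast of 1.35 Å for N3-H2 came out 0.07 Å too long, which counts as a hit.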